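In `C=C[C:1]#[N+:2][O-:3].CC[C:8](C)=[S:6]>>C=C[C:1]1=[N:2][O:3][C@:8](C)(CC)[S:6]1` two bonds have to be made, C1-S6 and O3-C8, and they close a ring of five atoms. Nothing has to break outright. S6-C8 drops to a single bond and C1-N2 drops to a double bond. The molecule `C=C[C:1]#[N+:2][O-:3]` brings C1 and O3, and `CC[C:8](C)=[S:6]` brings S6 and C8.

That is the ethyl member. The cyclopropyl member swaps one group: `C[C:8](=[S:6])C1CC1` carries a cyclopropyl ring on C8 where the ethyl member carries an ethyl group. The methyl group on C8 stays, and the vinyl group on the other molecule stays too. The change therefore sits right on a reacting atom: C8 is the carbon that takes on the new bond to O3.

Two things I want to know about this pair. How high is the barrier in each member? And does the group on C8 touch O3-C8 alone, or does C1-S6 across the ring feel it as well?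

For the numbers, the level is ωB97M-V/def2-TZVP//B3LYP-D3(BJ)/def2-SVP in the gas phase and the energies are given in electronic energy, unless something else is named; a barrier is counted from the separated molecules. In the calculation, from the ethyl member to the cyclopropyl member the barrier in electronic energy above the separated molecules at ωB97M-V/def2-TZVP//B3LYP-D3(BJ)/def2-SVP in the gas phase goes up by 1.4 kcal/mol, from 3.2 kcal/mol to 4.6 kcal/mol.

Next the two transition states go side by side; bond orders are Wiberg bond orders in the IAO basis and charges are IAO charges, at B3LYP-D3(BJ)/def2-SVP. Start with O3-C8, the bond made at the carbon with the changed group: how far has it come in each member? Then C1-S6: how far has that one come? And what charges sit on the four atoms joined by the new bonds, C1, O3, S6 and C8? The two members are about the same in the mean share of their change in bond order that the two forming bonds have made, the charge on C1, the charge on O3, the charge on S6 and the charge on C8, all at the transition state. And the position of each saddle point on the path? The transition state is early in both members.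

How evenly do the two new bonds come on? The ethyl member shows a synchronicity of 0.95 at the transition state of the ethyl member, and the cyclopropyl member shows a synchronicity of 0.90 at the transition state of the cyclopropyl member.

Where does the step end? Each member ends in a ring holding C1, N2, O3, C8 and S6, and the reaction energy in electronic energy between the separate, relaxed molecules of the two sides at ωB97M-V/def2-TZVP//B3LYP-D3(BJ)/def2-SVP in the gas phase for the ethyl member, -49.6 kcal/mol, is lower than that for the cyclopropyl member, -45.6 kcal/mol.

I close with the method used for the geometries, where the barrier in electronic energy above the separated molecules at B3LYP-D3(BJ)/def2-SVP in the gas phase for the cyclopropyl member, 0.5 kcal/mol, is higher than that for the ethyl member, -0.8 kcal/mol.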